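I start with what is drawn. The chloro member is `CC[C:8]#[N+:5][O-:4].C[C:7](Cl)=[CH2:9]>>CC[C:8]1=[N:5][O:4][C@@:7](C)(Cl)[CH2:9]1`. The formyl member is `CC[C:8]#[N+:5][O-:4].C[C:7](C=O)=[CH2:9]>>CC[C:8]1=[N:5][O:4][C@@:7](C)(C=O)[CH2:9]1`. Both share the partner `CC[C:8]#[N+:5][O-:4]`, with an ethyl group on C8. On the alkene, C9 is a bare methylene end. C7 carries a methyl group and the group that varies: chlorine in one member, formyl in the other. The change sits directly on an atom that gains a bond. I commit to the bonds now. C8-C9 forms. O4-C7 forms. C9-C7 drops to a single bond, and C8-N5 drops from a triple to a double bond. The new ring has five atoms.

Now the expectations from the structures. The forecaster reasoned that the filled orbital of the dipole would feed the empty orbital of the alkene. It reasoned that a group lowering that empty orbital should speed the reaction. The forecaster expected the formyl group to lower it and to delocalize charge developing at C7. The chloro group should lower it only slightly and should offer no such delocalization. The forecaster judged that the penalty of two substituents on C7 would cancel between the members. Some lost conjugation in the starting formyl alkene was expected to offset part of the advantage. The forecaster concluded that the formyl member would have the lower barrier and guessed a size for the gap.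

Energies are given in electronic energy at ωB97M-V/def2-TZVP//B3LYP-D3(BJ)/def2-SVP in the gas phase and a barrier is counted from the separated molecules, unless something else is named. On the direction, the blind forecast that the formyl member would have the lower barrier holds: the barrier in electronic energy above the separated molecules at ωB97M-V/def2-TZVP//B3LYP-D3(BJ)/def2-SVP in the gas phase for the chloro member, 15.0 kcal/mol, is higher than that for the formyl member, 12.0 kcal/mol. The blind forecast of 2.5 kcal/mol for the gap by which the formyl member would lie below the other, both barriers taken in electronic energy above the separated molecules at ωB97M-V/def2-TZVP//B3LYP-D3(BJ)/def2-SVP in the gas phase, came out 0.5 kcal/mol too small, which counts as a hit. For the swap on C7, the barrier in electronic energy above the separated molecules at ωB97M-V/def2-TZVP//B3LYP-D3(BJ)/def2-SVP in the gas phase of the chloro member lies 3.0 kcal/mol above that of the formyl member.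

Now I go to the transition states. The varied group sits on C7. My question goes to O4-C7. In the optimised structures, O4-C7 at the transition state of the formyl member, 2.47 Å, is longer than that bond at the transition state of the chloro member, 2.42 Å. C9 is bonded to C7. I turn to C8-C9 and to how far the bonds have come. By bond order is meant the Wiberg bond order in the IAO basis, at B3LYP-D3(BJ)/def2-SVP. Here the two members are about the same in the C8-C9 distance and the mean share of their change in bond order that the two forming bonds have made, all at the transition state.

How evenly do the two bonds change? The synchronicity at the transition state of the formyl member, 0.69, is smaller than that at the transition state of the chloro member, 0.75. Where on the path does the saddle point stand? I read that the transition state is early in both members. Where does the step end? The reaction energy in electronic energy between the separate, relaxed molecules of the two sides at ωB97M-V/def2-TZVP//B3LYP-D3(BJ)/def2-SVP in the gas phase for the chloro member, -53.0 kcal/mol, is lower than that for the formyl member, -47.1 kcal/mol. One comparison remains. The barrier in electronic energy above the separated molecules at B3LYP-D3(BJ)/def2-SVP in the gas phase for the chloro member, 10.3 kcal/mol, is higher than that for the formyl member, 6.6 kcal/mol.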